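The bonds to be made and broken can be read off the step as drawn, `C[C:2](=O)[CH:5](C)/[CH:7]=[CH:4]\N>>C[C:2](=O)[CH:4](N)/[CH:7]=[CH:5]/C`: C2-C4 has to form and C5-C2 has to break. A class means here the same pattern of bonds that form, break or change their order, between the same elements; its members are steps of two public data sets, computed anew.

The reactant is an open-chain, neutral molecule with two functions, a ketone and an enamine. Its carbonyl carbon C2 bears the oxygen, a methyl group and the bond to C5. C5 carries a hydrogen, a methyl group, C2 and C7. C7 and C4 are joined by a carbon-carbon double bond, and each of the two bears one hydrogen. C4 also bears an amino group with two hydrogens, which places the nitrogen directly on an alkene carbon. As drawn, the double bond is cis: C5 and the nitrogen stand on the same side of it.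

The acetyl unit, C2 with its oxygen and its methyl group, changes partner within the molecule: it parts from C5 and attaches to C4. C5-C7 rises to a double bond and C7-C4 drops to a single bond. Every hydrogen stays on the atom that bears it in the reactant, and the carbonyl group is drawn alike on both sides. At the saddle point, the reacting atoms C2, C4, C5 and C7 form a ring of four atoms.

The product has a new bond from the acetyl carbon to C4, which now bears the amino group, a hydrogen, the acetyl group and C7. The new double bond is trans, with C4 and the methyl group of C5 on opposite sides.

Counted from the minimum at the reactant end of the path: electronic energies, gas phase, geometries from B3LYP-D3(BJ)/def2-SVP throughout. From M06-2X/def2-TZVP to ωB97M-V/def2-TZVP this step's barrier goes from 64.6 kcal/mol to 66.9 kcal/mol: by +2.3 kcal/mol. For that change the class's median is +0.4 kcal/mol over 808 steps computed alike; eight of ten lie between -1.1 kcal/mol and +2.2 kcal/mol; this step lies over the upper end of that span. The class's median move, +0.4 kcal/mol, is small: what counts on a next step of this class computed alike is the allowance: the barrier at M06-2X/def2-TZVP with the median added came within 1.8 kcal/mol of the barrier at ωB97M-V/def2-TZVP in eight of ten or more of these steps. For this step the sum did not come within the allowance: 65.0 kcal/mol, 1.9 kcal/mol from its barrier at ωB97M-V/def2-TZVP; without the median added the miss is 2.3 kcal/mol; this step is itself among the 808 steps counted.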